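Look at the two bonds in `F[Si:2](F)(F)[CH2:4]/[CH:5]=[CH:3]/Oc1ccccc1>>F[Si:2](F)(F)[C@@H:3](Oc1ccccc1)[CH:5]=[CH2:4]`: Si2-C3 forms and Si2-C4 breaks. Take the drawn reactant with me. Si2 bears three fluorines and is bonded to the methylene carbon C4, while C3, at the other end of the alkene, carries the phenoxy group. So the silicon moves from C4 to C3 across a chain of three carbons. Then C4-C5 rises to a double bond and C5-C3 drops to a single bond. In the product, C3 holds silicon, oxygen, hydrogen and a vinyl group.

As drawn, from left to right, this step is a 1,3-silyl shift of an allylsilane.

How high is the barrier of this step? And what do you mean by "the barrier", when one saddle point can be quoted as several numbers, all correct? Which kind of energy do you take, and from where do you count? Let us settle the ground.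

The setting, unless another is named: electronic energy, ωB97M-V/def2-TZVP//B3LYP-D3(BJ)/def2-SVP, the gas phase, with a barrier measured from the reactant at its lowest located minimum. Begin with the bare electronic energy, where the step faces a 50.9 kcal/mol barrier at ωB97M-V/def2-TZVP//B3LYP-D3(BJ)/def2-SVP in the gas phase, in electronic energy, above the reactant at its lowest located minimum.

Now walk through the other kinds of energy. What is zero-point energy? It is the vibrational energy that a molecule keeps even in its lowest vibrational state. Take that term on board, and the step faces a 49.8 kcal/mol barrier at ωB97M-V/def2-TZVP//B3LYP-D3(BJ)/def2-SVP in the gas phase, in electronic energy with zero-point energy, above the reactant at its lowest located minimum.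

Next comes enthalpy, and there you find a 49.3 kcal/mol barrier at ωB97M-V/def2-TZVP//B3LYP-D3(BJ)/def2-SVP in the gas phase, in enthalpy, above the reactant at its lowest located minimum. Side by side with the electronic count, the barrier, counted from the reactant at its lowest located minimum, falls by 1.6 kcal/mol when enthalpy takes the place of electronic energy at B3LYP-D3(BJ)/def2-SVP in the gas phase.

What about free energy? Stay with the harmonic treatment, and you reach a 51.4 kcal/mol barrier at ωB97M-V/def2-TZVP//B3LYP-D3(BJ)/def2-SVP in the gas phase, in free energy (harmonic, 1 atm), above the reactant at its lowest located minimum. For this same swap, the barrier, counted from the reactant at its lowest located minimum, moves by 0.5 kcal/mol when free energy (harmonic, 1 atm) takes the place of electronic energy at B3LYP-D3(BJ)/def2-SVP in the gas phase: the two values count as about the same.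

How do the low modes enter? Change their treatment, and the calculation arrives at a 50.7 kcal/mol barrier at ωB97M-V/def2-TZVP//B3LYP-D3(BJ)/def2-SVP in the gas phase, in free energy (low modes after Grimme, 1 atm), above the reactant at its lowest located minimum.

And the standard state? Switch it in the harmonic treatment, and you have a 51.4 kcal/mol barrier at ωB97M-V/def2-TZVP//B3LYP-D3(BJ)/def2-SVP in the gas phase, in free energy (harmonic, 1 M), above the reactant at its lowest located minimum. Switch it in the low-mode treatment, and you have a 50.7 kcal/mol barrier at ωB97M-V/def2-TZVP//B3LYP-D3(BJ)/def2-SVP in the gas phase, in free energy (low modes after Grimme, 1 M), above the reactant at its lowest located minimum.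

Now, from where do you count? Every number so far starts from the reactant at its lowest located minimum. The minimum at the reactant end of the path is a starting point of its own, and from there the step faces a 51.2 kcal/mol barrier at ωB97M-V/def2-TZVP//B3LYP-D3(BJ)/def2-SVP in the gas phase, in electronic energy, above the minimum at the reactant end of the path.

Where does the step lead? The path has a reaction energy of 10.3 kcal/mol at B3LYP-D3(BJ)/def2-SVP in the gas phase, in electronic energy, between the minima at the two ends of the path. It also has a reaction energy of 10.8 kcal/mol at ωB97M-V/def2-TZVP//B3LYP-D3(BJ)/def2-SVP in the gas phase, in electronic energy, between the minima at the two ends of the path.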